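`c1coc([C:3](=[O:2])[SiH3:9])n1>>c1coc([C:3][O:2][SiH3:9])n1`

`c1cncc([C:3](=[O:2])[SiH3:9])c1>>c1cncc([C:3][O:2][SiH3:9])c1`

As drawn, from left to right, either reaction is a 1,2-shift of silicon from carbon to oxygen in an acylsilane.

Only one thing differs between the two structures: the ring on C3. In the oxazol-2-yl member it is a five-membered ring holding one oxygen and one nitrogen, attached through the ring carbon between those two atoms. In the 3-pyridyl member it is a six-membered ring holding one nitrogen, attached through a ring carbon with one further ring carbon between it and that nitrogen. Everything else is shared. Each reactant has a carbonyl group, C3 double-bonded to O2, and C3 also carries a silyl group through Si9. In both reactions Si9-O2 forms and Si9-C3 breaks, and C3-O2 drops to a single bond. The changed ring therefore sits directly on C3, an atom that loses a bond. In each product O2 links C3 to Si9, and C3 is left bonded only to O2 and the ring: a carbene as drawn.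

Which barrier is the lower is said only for gaps over 1.0 kcal/mol; the geometries come from B3LYP-D3(BJ)/def2-SVP for both kinds of energy, the harmonic frequencies from the same level; either member's barrier starts from the reactant at its lowest located minimum; the barriers are given at B3LYP-D3(BJ)/def2-SVP, in the gas phase, all of them; the zero-point-corrected energy is the electronic energy plus the zero-point energy of the harmonic vibrations.

For the oxazol-2-yl member the barrier in electronic energy is 39.4 kcal/mol, for the 3-pyridyl member it is 36.0 kcal/mol: the 3-pyridyl member has the lower barrier, by 3.4 kcal/mol.

In the zero-point-corrected energy one finds a barrier of 38.8 kcal/mol for the oxazol-2-yl member and of 35.5 kcal/mol for the 3-pyridyl member; the gap is 3.3 kcal/mol, and the lower barrier is the 3-pyridyl member's.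

Between electronic energy and the zero-point-corrected energy the two barriers move by -0.6 kcal/mol (the oxazol-2-yl member) and -0.5 kcal/mol (the 3-pyridyl member); with its sign, as the 3-pyridyl member's barrier less the oxazol-2-yl member's, the gap reads -3.4 kcal/mol and then -3.3 kcal/mol: a move of 0.1 kcal/mol.

Over 98 counted pairs, made of 80 reactions of this class, the sizes of the moves have these medians: 1.0 kcal/mol for a barrier, 0.1 kcal/mol for a gap; for eight of ten gaps the move is 0.2 kcal/mol or less; counted over the 60 pairs whose gap is called in electronic energy: the same order in the zero-point-corrected energy in 59, the other order in none, too close to call in 1; this pair is among those counted.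

Turning to a further pair of the class, the gap in electronic energy carries over to the zero-point-corrected energy as it is, within 0.2 kcal/mol in eight cases of ten; against a gap's 0.1 kcal/mol, a barrier's own median move is 1.0 kcal/mol: twice as much or more; how true the harmonic treatment is lies outside these numbers.

Here the gap moves by 0.1 kcal/mol, which is within the allowance of 0.2 kcal/mol; the pair's order holds: the 3-pyridyl member has the lower barrier in electronic energy and in the zero-point-corrected energy.

How often such an estimate holds was counted on some computed cases of the class; for further cases it may hold less often.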